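I read the drawing and commit to what it shows. Here is the step: `C[Si](C)(C)[N:6]=[N+:5]=[N-:8].COC(=O)O[CH:9]=[CH2:3]>>COC(=O)O[C@@H:9]1[N:8]=[N:5][N:6]([Si](C)(C)C)[CH2:3]1`. On the azide, N6 carries a trimethylsilyl group. N5 stands in the middle of the chain with the formal plus charge. N8 is the bare end with the formal minus charge. On the alkene, C9 carries the oxygen of a methyl carbonate group. C3 is a methylene end. As drawn, from left to right, this step is a 1,3-dipolar cycloaddition of an azide to an alkene. Two bonds form: N6-C3 and N8-C9. So the nitrogen with the silicon group joins the methylene end, and the bare nitrogen joins the carbon with the oxygen. C3-C9 drops to a single bond. N6-N5 drops to a single bond. Going round the product, I count a ring of five atoms: N6, N5, N8, C9, C3.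

That settles the bonds. Three things stay open. How high is the saddle point? From where do I count its height? How far does that height move with the method and the surroundings?

I need an energy now. What follows is electronic energy at ωB97M-V/def2-TZVP on geometries from B3LYP-D3(BJ)/def2-SVP in the gas phase, with each barrier counted from the separated molecules, wherever nothing else is named. The calculation gives this saddle point a barrier of 23.8 kcal/mol in electronic energy above the separated molecules at ωB97M-V/def2-TZVP//B3LYP-D3(BJ)/def2-SVP in the gas phase.

Now the zero. The two partners can also sit together as a complex at the reactant end of the path. From that minimum, the same saddle point has a barrier of 27.3 kcal/mol in electronic energy above the complex of the two partners at ωB97M-V/def2-TZVP//B3LYP-D3(BJ)/def2-SVP in the gas phase. How far apart do the two zeros lie at the geometry's own level? Counted from the complex of the two partners the barrier in electronic energy at B3LYP-D3(BJ)/def2-SVP in the gas phase is 7.5 kcal/mol higher than counted from the separated molecules. The depth of the complex is no sharp number here: in a double-zeta basis close partners borrow each other's basis functions, and that lowers both the complex and the transition state by a few kcal/mol against the separated molecules.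

Now I hold the geometries fixed and change only the method. The barrier in electronic energy above the separated molecules in the gas phase, always with the saddle point and the minima on both sides as optimised at B3LYP-D3(BJ)/def2-SVP, comes to 17.2 kcal/mol at B3LYP-D3(BJ)/def2-SVP, 17.4 kcal/mol at PBE0-D3(BJ)/def2-SVP, 22.2 kcal/mol at PBE0-D3(BJ)/def2-TZVP, 27.3 kcal/mol at ωB97X-D/def2-TZVP and 23.8 kcal/mol at ωB97M-V/def2-TZVP. I take the shifts against the geometry's own level one by one. Going from B3LYP-D3(BJ)/def2-SVP to PBE0-D3(BJ)/def2-SVP//B3LYP-D3(BJ)/def2-SVP, in electronic energy in the gas phase, moves the barrier, counted from the separated molecules, by 0.2 kcal/mol: the two values count as about the same. Going from B3LYP-D3(BJ)/def2-SVP to PBE0-D3(BJ)/def2-TZVP//B3LYP-D3(BJ)/def2-SVP, in electronic energy in the gas phase, raises the barrier, counted from the separated molecules, by 5.0 kcal/mol. Going from B3LYP-D3(BJ)/def2-SVP to ωB97X-D/def2-TZVP//B3LYP-D3(BJ)/def2-SVP, in electronic energy in the gas phase, raises the barrier, counted from the separated molecules, by 10.1 kcal/mol.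

Last, I put a continuum around the molecules. The barrier, counted from the separated molecules, rises by 1.3 kcal/mol on the way from the gas phase into a conductor-like polarizable continuum model of toluene, at B3LYP-D3(BJ)/def2-SVP, in electronic energy. In the other model of that solvent, the barrier, counted from the separated molecules, moves by 0.3 kcal/mol on the way from the gas phase into the SMD (solvation model based on density) continuum model of toluene, at B3LYP-D3(BJ)/def2-SVP, in electronic energy: the two values count as about the same. Now the second solvent. The barrier, counted from the separated molecules, rises by 2.2 kcal/mol on the way from the gas phase into a conductor-like polarizable continuum model of acetonitrile, at B3LYP-D3(BJ)/def2-SVP, in electronic energy. In its other model, the barrier, counted from the separated molecules, moves by 0.2 kcal/mol on the way from the gas phase into the SMD (solvation model based on density) continuum model of acetonitrile, at B3LYP-D3(BJ)/def2-SVP, in electronic energy: the two values count as about the same.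

Where does the step lead? The path has a reaction energy that comes to -15.0 kcal/mol in electronic energy between the minima at the two ends of the path at B3LYP-D3(BJ)/def2-SVP in the gas phase. The step has a reaction energy that comes to -21.2 kcal/mol in electronic energy between the minima at the two ends of the path at ωB97M-V/def2-TZVP//B3LYP-D3(BJ)/def2-SVP in the gas phase.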